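`O=C1CC[N+:2](=[CH2:4])[N-:6]1.Brc1ccc([C:9]#[CH:8])cc1>>O=C1CC[N:2]2[CH2:4][C:9](c3ccc(Br)cc3)=[CH:8][N:6]12`

`O=C1CC[N+:2](=[CH2:4])[N-:6]1.Fc1c(F)c(F)c([C:9]#[CH:8])c(F)c1F>>O=C1CC[N:2]2[CH2:4][C:9](c3c(F)c(F)c(F)c(F)c3F)=[CH:8][N:6]12`

As drawn, from left to right, either reaction is a 1,3-dipolar cycloaddition of an azomethine imine to an alkyne.

What stays the same in the 4-bromophenyl member and the pentafluorophenyl member: the azomethine imine, drawn as a five-membered ring of N2, N6, a carbonyl carbon and two methylene carbons. N2 carries the formal plus charge and a double bond out of the ring to the methylene carbon C4. N6 carries the formal minus charge and sits between N2 and the carbonyl carbon. The partner in each member is a terminal alkyne, with C8 as the end bearing hydrogen and C9 as the end bearing an aryl ring. The bond changes are shared too: C4-C9 forms and N6-C8 forms, two new bonds, and nothing breaks as drawn. C4-N2 drops to a single bond. C9-C8 goes from triple to double as drawn. The one thing changed is the aryl ring, and it stands directly on C9, an atom that takes on a new bond. In the 4-bromophenyl member that ring has one bromine, opposite the ring carbon joined to C9, and hydrogen on the other four free positions. In the pentafluorophenyl member all five free positions bear fluorine. Each product is a neutral bicycle: two five-membered rings sharing the nitrogen-nitrogen bond. The new ring holds a carbon-carbon double bond, with the aryl ring on one of its carbons, and the carbonyl stays in the old ring.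

Both members' barriers are counted from the separated molecules; no lower barrier is named where the two lie within 1.0 kcal/mol; all barriers here are electronic energies in the gas phase; no structure is optimised anew for either level: the geometries are those of B3LYP-D3(BJ)/def2-SVP.

At B3LYP/def2-SVP the barrier is 14.5 kcal/mol for the 4-bromophenyl member and 11.5 kcal/mol for the pentafluorophenyl member, a gap of 3.0 kcal/mol with the pentafluorophenyl member as the lower.

The 4-bromophenyl member's barrier stands at 6.7 kcal/mol and the pentafluorophenyl member's at 3.2 kcal/mol at B3LYP-D3(BJ)/def2-SVP; the pentafluorophenyl member's is the lower by 3.5 kcal/mol.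

Set against B3LYP/def2-SVP, B3LYP-D3(BJ)/def2-SVP moves the 4-bromophenyl member's barrier by -7.8 kcal/mol and the pentafluorophenyl member's by -8.3 kcal/mol; the gap between the two, counted as the pentafluorophenyl member's barrier less the 4-bromophenyl member's, changes from -3.0 kcal/mol to -3.5 kcal/mol, by 0.5 kcal/mol.

Over 147 counted pairs, made of 168 reactions of this class, a barrier's move has a median size of 8.2 kcal/mol, a gap's move one of 0.5 kcal/mol, and eight of ten gaps move by no more than 0.9 kcal/mol; of the 104 pairs with a called gap at B3LYP/def2-SVP the order is the same at B3LYP-D3(BJ)/def2-SVP for 94, the other way round for none and too close to call for 10; this pair is one of those counted.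

As for a further pair of this class, the gap at B3LYP-D3(BJ)/def2-SVP is estimated as the gap at B3LYP/def2-SVP, plus or minus 0.9 kcal/mol in eight cases of ten; the barriers themselves move at least twice as far: 8.2 kcal/mol in the median against 0.5 kcal/mol; these numbers are on the change of level alone, not on how true either level is.

This pair's own move of the gap, 0.5 kcal/mol, lies within the 0.9 kcal/mol that covers eight cases of ten; the pair's order holds: the pentafluorophenyl member has the lower barrier at B3LYP/def2-SVP and at B3LYP-D3(BJ)/def2-SVP.

How often such an estimate holds was counted on some computed cases of the class; for further cases it may hold less often.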